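Bonds to make and break, all read off the labels in `[BH3-:3][NH3+:6].CC(C)(C)OC[CH:5]=[O:2]>>[BH2:3][NH2:6].CC(C)(C)OC[CH2:5][OH:2]`: H6-O2 and H3-C5 form, H6-N6 and B3-H3 break. As drawn, from left to right, this step is a transfer of two hydrogens from an amine borane to a carbonyl group. The amine borane `[BH3-:3][NH3+:6]` is one boron and one nitrogen joined to each other, B3 with three hydrogens and a formal minus charge, N6 with three hydrogens and a formal plus charge. Of those six hydrogens, two leave: H3 on B3 and H6 on N6. The other reactant, `CC(C)(C)OC[CH:5]=[O:2]`, is an aldehyde. Its C5 carries one hydrogen, the double bond to O2 and a methylene carbon; that methylene is bonded to an ether oxygen bearing a tert-butyl group. H3 passes from B3 to C5, and H6 passes from N6 to O2, one hydrogen to each atom of the carbonyl group. C5-O2 drops to a single bond. On the product side, `[BH2:3][NH2:6]` is neutral as drawn, with two hydrogens left on B3 and two on N6. `CC(C)(C)OC[CH2:5][OH:2]` is the alcohol: C5 holds two hydrogens, and O2 is a hydroxyl oxygen carrying the former H6. The geometries are those optimised in the gas phase, and a solvent model enters by single-point energies on them; each barrier stands above the separated molecules; the barriers told here are electronic energies, all at B3LYP-D3(BJ)/def2-SVP. The barrier of this step is 6.0 kcal/mol in a conductor-like polarizable continuum model of acetonitrile, 7.4 kcal/mol in the SMD (solvation model based on density) continuum model of acetonitrile, a shift of +1.4 kcal/mol with the change of model. In the class as counted, 292 steps, the barrier shifts by a median of +1.4 kcal/mol, in eight of ten steps by +1.1 kcal/mol to +1.6 kcal/mol; this step is one of the counted; it lies within that span. For a further step that belongs to this class, the barrier in the SMD model of acetonitrile is estimated as the one in the conductor-like model of acetonitrile plus 1.4 kcal/mol; the margin on that is 0.3 kcal/mol (so far does the span reach from its median); that margin is on the change of model alone. Put to this step, the rule gives 6.0 kcal/mol plus 1.4 kcal/mol, or 7.4 kcal/mol: to the tenth the barrier computed in the SMD model of acetonitrile; the barrier in the conductor-like model of acetonitrile, left as it is, lies 1.4 kcal/mol from the value computed in the SMD model of acetonitrile.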